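How high is the barrier for `CO[c:3]1[cH:8][cH:5]o[cH:1]1.CN(C)C(=O)C[CH:6]=[O:9]>>CO[C:3]1=[CH:8][C@@H:5]2O[C@H:1]1[C@@H:6](CC(=O)N(C)C)[O:9]2`, and what does its transition state look like?

Let us begin with the first thought on seeing the structures: the methoxy group at C3 should push electron density into the ring and should make C1 the most nucleophilic carbon. As drawn, from left to right, this step is a hetero-Diels-Alder reaction of a diene with a heterodienophile. Partner A is `CO[c:3]1[cH:8][cH:5]o[cH:1]1`, which bears C1, C3, C5 and C8, and partner B is `CN(C)C(=O)C[CH:6]=[O:9]`, which bears C6 and O9. Read the drawing slowly. C1 and C5 are the two ring carbons beside the ring oxygen, and C3 and C8 lie between them, with C3 next to C1. C6 is the aldehyde carbon, O9 is its oxygen, and the amide carbonyl stands one carbon away from C6. Two bonds must form, C1-C6 and C5-O9.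

The forecaster reasoned that C6 would be the electrophilic end of partner B, and that the amide carbonyl would sharpen it somewhat. The forecaster reasoned that the polar carbonyl would favour bond formation at carbon first, since charge would develop at the oxygen. It expected C1-C6 to be the tighter contact at the saddle point and C5-O9 to stay considerably longer. The forecaster argued that partner A would be a poor diene, since it would have to give up its ring conjugation. The forecaster judged that partner B would be a weak dienophile without acid, and it expected the barrier to reflect both handicaps. The forecaster expected a step close to thermoneutral, and it reasoned that the transition state should therefore sit centrally along the path.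

Now to the energies of the step. Here the level is ωB97X-D/def2-TZVP//B3LYP-D3(BJ)/def2-SVP in the gas phase, energies are told in electronic energy and a barrier is measured from the separated molecules, save where something else is named. The calculation assigns the step a reaction energy of -1.3 kcal/mol at ωB97X-D/def2-TZVP//B3LYP-D3(BJ)/def2-SVP in the gas phase, in electronic energy, between the separate, relaxed molecules of the two sides. For the climb itself, the barrier in electronic energy above the separated molecules in the gas phase, always with the saddle point and the minima on both sides as optimised at B3LYP-D3(BJ)/def2-SVP, comes to 14.6 kcal/mol at B3LYP-D3(BJ)/def2-SVP, 16.3 kcal/mol at M06-2X/6-311+G(d,p), 10.6 kcal/mol at PBE0-D3(BJ)/def2-SVP, 13.7 kcal/mol at PBE0-D3(BJ)/def2-TZVP and 18.9 kcal/mol at ωB97X-D/def2-TZVP. The blind forecast of 26.0 kcal/mol for the barrier in electronic energy above the separated molecules at ωB97X-D/def2-TZVP//B3LYP-D3(BJ)/def2-SVP in the gas phase proved 7.1 kcal/mol too high.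

Distortion comes next: the electronic distortion energy of partner B at B3LYP-D3(BJ)/def2-SVP in the gas phase, 24.2 kcal/mol, is smaller than that of partner A, 27.3 kcal/mol. Against it stands an electronic interaction energy of -36.9 kcal/mol between the two distorted partners at the transition state at B3LYP-D3(BJ)/def2-SVP in the gas phase. On the orbitals, the gap from the HOMO of partner A to the LUMO of partner B at B3LYP-D3(BJ)/def2-SVP, 4.7 eV, is smaller than the gap from the HOMO of partner B to the LUMO of partner A at B3LYP-D3(BJ)/def2-SVP, 7.2 eV.

Let us look at the geometry of the saddle point, which carries a single imaginary frequency of 413i cm-1. Of the two forming bonds, the optimised structure has C1-C6 measuring 1.80 Å at the transition state. The forecast of 2.05 Å for C1-C6 proved 0.25 Å too long. The other new bond comes in with C5-O9 measuring 2.09 Å. The forecast of 2.40 Å for C5-O9 proved 0.31 Å too long. For scale, the calculation also has C1-C6 measuring 1.57 Å at the product end of the path and C5-O9 measuring 1.45 Å.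

Then how far have the bonds come? By bond order is meant the Wiberg bond order in the IAO basis, by charge the IAO charge, at B3LYP-D3(BJ)/def2-SVP. The saddle point shows a C1-C6 bond order of 0.64 at the transition state and a C5-O9 bond order of 0.33. Measured along the way to the product, C1-C6 has covered 69% of the way to its product bond order, and C5-O9 has covered 37% of the way to its product bond order. Between the two molecules, partner A has given up 0.35 e of charge at the transition state. The two forming bonds have made 53% of their change in bond order on average at the transition state. The calculation adds a synchronicity of 0.70 at the transition state. The path has a single stage. The blind forecast that the transition state would be central holds: this is a central transition state.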